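`C[C:9](F)=[CH2:5].Fc1cc(F)cc([C:10](=[O:8])[O:2][OH:1])c1>>C[C@:9]1(F)[CH2:5][O:1]1.Fc1cc(F)cc([C:10]([OH:8])=[O:2])c1`

`C[C:9](Cl)=[CH2:5].Fc1cc(F)cc([C:10](=[O:8])[O:2][OH:1])c1>>C[C@:9]1(Cl)[CH2:5][O:1]1.Fc1cc(F)cc([C:10]([OH:8])=[O:2])c1`

One class holds both reactions shown: taken from left to right as drawn, either one is an epoxidation of an alkene by a peracid (the Prilezhaev reaction).

Both reactions draw on the same peracid, `Fc1cc(F)cc([C:10](=[O:8])[O:2][OH:1])c1`, on the left-hand side, and both give the same carboxylic acid, `Fc1cc(F)cc([C:10]([OH:8])=[O:2])c1`, on the right-hand side. The second molecule on the left-hand side is the alkene `C[C:9](F)=[CH2:5]` in the fluoro member and the alkene `C[C:9](Cl)=[CH2:5]` in the chloro member. The second molecule on the right-hand side is the epoxide `C[C@:9]1(F)[CH2:5][O:1]1` in the fluoro member and the epoxide `C[C@:9]1(Cl)[CH2:5][O:1]1` in the chloro member. Each epoxide holds a three-membered ring. The changes in the bonds are the same for both members. C5-O1 and C9-O1 form and close that ring around O1, and H1-O8 forms in the carboxylic acid. O1-H1 and O1-O2 are lost. C5-C9 drops to a single bond, C10-O8 drops to a single bond, and O2-C10 rises to a double bond. The one group that is changed is the halogen on C9: the fluoro group in the fluoro member, the chloro group in the chloro member. On the left-hand side it sits directly on C9, a carbon of the alkene double bond and one of the atoms whose bonds change. On the right-hand side it sits on the same atom, now a ring carbon of the epoxide, bonded to O1 and C5.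

Which member has the lower, that is the more negative, reaction energy is said only for differences above 1.0 kcal/mol; structures are not part of the comparison: reactants and products are those optimised at B3LYP-D3(BJ)/def2-SVP for both levels; for both members the reaction energy is taken between the separate, relaxed molecules of the two sides, right-hand side less left-hand side; gas phase and electronic energy are common to the four reaction energies. At B3LYP/def2-SVP the reaction energy of the fluoro member is -53.1 kcal/mol and that of the chloro member -49.9 kcal/mol: the fluoro member is lower in reaction energy by 3.2 kcal/mol. The fluoro member's reaction energy at B3LYP-D3(BJ)/def2-SVP amounts to -52.9 kcal/mol, the chloro member's to -49.8 kcal/mol; the two differ by 3.1 kcal/mol, with the fluoro member the lower. The difference, the chloro member's reaction energy less the fluoro member's, is itself a reaction energy: that of a formal exchange, the chloro member's reaction run forwards and the fluoro member's run backwards. The step from B3LYP/def2-SVP to B3LYP-D3(BJ)/def2-SVP changes the reaction energy of the fluoro member by +0.2 kcal/mol and that of the chloro member by +0.1 kcal/mol; with its sign, the difference is +3.2 kcal/mol before and +3.1 kcal/mol after the change, 0.1 kcal/mol apart. For 570 pairs from 412 reactions of the class, the median shift of a reaction energy is 0.1 kcal/mol in size, the median change of a difference 0.1 kcal/mol; eight in ten differences change by 0.2 kcal/mol or less; a lower member can be named at B3LYP/def2-SVP in 315 pairs: at B3LYP-D3(BJ)/def2-SVP the same member is lower in 309, the other in none, and the call is too close in 6; that count includes this pair. For a pair of the class that was not counted, the difference at B3LYP-D3(BJ)/def2-SVP can be put equal to the one at B3LYP/def2-SVP, a rule that is off by 0.2 kcal/mol or less eight times out of ten; of the 315 ranked pairs the ranking survives in 309; here the difference is no steadier than a single reaction energy, whose median shift is 0.1 kcal/mol against 0.1 kcal/mol; agreement between the two settings is counted; the accuracy of either level is a separate matter. This pair's own difference changes by 0.1 kcal/mol between the two settings, within the rule's 0.2 kcal/mol; and the fluoro member keeps the lower reaction energy from B3LYP/def2-SVP to B3LYP-D3(BJ)/def2-SVP.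

How often such an estimate holds was counted on some computed cases of the class; for further cases it may hold less often.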